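Student: If a paper quotes a barrier for this cycloaddition, how far does that number depend on the level it was obtained at?

Tutor: Let us begin with the two molecules as drawn. In `CN(C)C(=O)[CH:8]=[N+:2]=[N-:3]` the carbon C8 carries one hydrogen and the dimethylamide group, and it is bonded to N2, which bears the formal positive charge. N2 in turn is bonded to the terminal N3, which bears the formal negative charge. In `C/[CH:1]=[CH:4]/C=O` the double bond C4-C1 has a methyl group on C1 and the aldehyde group on C4, the two on opposite sides of the double bond.

The product is `CN(C)C(=O)[C@H:8]1[N:2]=[N:3][C@@H:1](C)[C@@H:4]1C=O`. Two bonds are made: C8-C4 forms, and N3-C1 forms. C4-C1 drops to a single bond, and C8-N2 drops to a single bond as well. The formal charges on the two nitrogen atoms are gone in the product, and the amide-bearing carbon now sits next to the aldehyde-bearing carbon. At the saddle point the reacting atoms C8, N2, N3, C1 and C4 make up a ring of five atoms.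

Now to your question, which needs a convention for the energies: the level is B3LYP-D3(BJ)/def2-SVP in the gas phase and the energies are given in electronic energy, unless something else is named; a barrier is counted from the separated molecules. The saddle point and the minima on both sides were optimised there, and every other level is a single point on those geometries. What does each of the other levels do to the barrier? And what are the barriers themselves?

The shifts come before the barriers, and I take the levels by name, starting with those of the same family. Set against B3LYP-D3(BJ)/def2-SVP, B3LYP/6-31G(d)//B3LYP-D3(BJ)/def2-SVP raises the barrier, counted from the separated molecules, by 8.4 kcal/mol, both in electronic energy in the gas phase. With the dispersion term kept in the name, set against B3LYP-D3(BJ)/def2-SVP, B3LYP-D3(BJ)/6-31G(d)//B3LYP-D3(BJ)/def2-SVP lowers the barrier, counted from the separated molecules, by 1.4 kcal/mol, both in electronic energy in the gas phase. Next in the list of basis sets, set against B3LYP-D3(BJ)/def2-SVP, B3LYP-D3(BJ)/def2-TZVP//B3LYP-D3(BJ)/def2-SVP raises the barrier, counted from the separated molecules, by 4.8 kcal/mol, both in electronic energy in the gas phase.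

Two levels with other names remain. Set against B3LYP-D3(BJ)/def2-SVP, M06-2X/def2-TZVP//B3LYP-D3(BJ)/def2-SVP raises the barrier, counted from the separated molecules, by 7.3 kcal/mol, both in electronic energy in the gas phase. Finally, set against B3LYP-D3(BJ)/def2-SVP, PBE0-D3(BJ)/def2-SVP//B3LYP-D3(BJ)/def2-SVP moves the barrier, counted from the separated molecules, by 0.9 kcal/mol, which counts as about the same, both in electronic energy in the gas phase.

With the shifts told, here are the barriers for this one saddle point: with the saddle point and the minima on both sides kept as optimised at B3LYP-D3(BJ)/def2-SVP, the barrier in electronic energy above the separated molecules in the gas phase comes to 9.9 kcal/mol at B3LYP-D3(BJ)/def2-SVP, 18.4 kcal/mol at B3LYP/6-31G(d), 8.6 kcal/mol at B3LYP-D3(BJ)/6-31G(d), 14.8 kcal/mol at B3LYP-D3(BJ)/def2-TZVP, 17.2 kcal/mol at M06-2X/def2-TZVP and 9.0 kcal/mol at PBE0-D3(BJ)/def2-SVP.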